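Which bonds change in the step `C[N:5]([SiH3:3])[C:4](c1ccc(C#N)cc1)=[O:7]>>C/[N:5]=[C:4](\c1ccc(C#N)cc1)[O:7][SiH3:3]`, and what are the molecules on its two sides? Si3-O7 has to form and Si3-N5 has to break. The step drawn here, read from left to right, is a 1,3-shift of a silyl group from nitrogen to oxygen. The reactant, `C[N:5]([SiH3:3])[C:4](=[O:7])c1ccc(C#N)cc1`, is an amide of para-cyanobenzoic acid whose nitrogen N5 carries three groups: a methyl group, the silyl group through Si3, and the carbonyl carbon C4. Si3 bears three hydrogens beside its bond to N5. C4 has a double bond to O7 and a single bond to a benzene ring, and that ring holds a cyano group in the para position to C4. The product, `C/[N:5]=[C:4](/[O:7][SiH3:3])c1ccc(C#N)cc1`, is a silyl imidate of the same acid: O7 stands between C4 and Si3, N5-C4 rises to a double bond, and C4-O7 drops to a single bond. N5 has two neighbours there, C4 and the methyl carbon. As drawn, the methyl group and the benzene ring stand on one side of the N5-C4 double bond, and O7 stands on the other. The energies are electronic, in the gas phase; both levels are run on one set of geometries, from B3LYP-D3(BJ)/def2-SVP; by reaction energy is meant the difference between the reactant and the product, each at its lowest located minimum. For this step the calculation gives a reaction energy of 4.6 kcal/mol at B3LYP-D3(BJ)/def2-SVP and of 3.0 kcal/mol at ωB97M-V/def2-TZVP: a shift of -1.6 kcal/mol. In this class, with 198 steps counted, the median shift is -1.7 kcal/mol and eight of ten fall between -2.9 kcal/mol and -1.3 kcal/mol; among those counted, this step lies inside that span. For a further step of this class, its reaction energy at B3LYP-D3(BJ)/def2-SVP less 1.7 kcal/mol stands for the one at ωB97M-V/def2-TZVP, give or take 1.2 kcal/mol (how far that span reaches from its median); what the margin covers is the shift's spread among the counted steps, not the error of either level. For this step the rule yields 4.6 kcal/mol less 1.7 kcal/mol, that is 2.9 kcal/mol; the calculation at ωB97M-V/def2-TZVP has 3.0 kcal/mol; the difference, 0.1 kcal/mol, is inside the margin.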